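In `C=[C:9]1[N:3]([C:6](=O)O)[CH:8]1C>>C=[C:9]=[N:3][CH:8](C)[C:6](=O)O`, the bonds to be made and broken are these: C8-C6 forms, while C8-C9 and N3-C6 break. A class here gathers steps in which the same bonds change; in this step a carbon-carbon bond forms, a carbon-carbon bond breaks, a carbon-nitrogen bond breaks and a carbon-nitrogen single bond becomes a double bond; its fellow members are steps that start from one molecule, from two public data sets, recomputed here. The sorting looks at the changing bonds and at which of them share an atom, at nothing beyond in the molecule; the members hold up to 10 non-hydrogen atoms.

What is the starting molecule? It is an aziridine, a three-membered ring of N3, C8 and C9, and no atom in it bears a formal charge.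

What sits at the reacting atoms? C9 is doubly bonded to a methylene group outside the ring. N3 carries a carboxylic acid group, bound through its carbonyl carbon C6, which also bears the carbonyl oxygen and a hydroxyl group. C8 carries a methyl group and one hydrogen.

Where does the ring open? It opens at C8-C9, the bond between the methyl-bearing ring carbon and the ring carbon with the methylene group.

What is new in the product? It is an open-chain ketenimine, also free of formal charges. N3-C9 rises to a double bond, so C9 stands between two double bonds, one to N3 and one to the terminal methylene carbon. N3 now has C8 and C9 as its only neighbours. The carboxylic acid group stands on C8 through the new C8-C6 bond, beside the methyl group and the hydrogen.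

What shape do the reacting atoms take at the saddle point? There they form a ring of four atoms.

B3LYP-D3(BJ)/def2-SVP for energies, geometries and harmonic frequencies alike, an ideal gas at 298.15 K and 1 atm; in this class one molecule passes through the saddle point, and barriers count from the minimum at the reactant end of the path. The Gibbs free energy of activation is the electronic barrier plus the changes in zero-point energy and thermal enthalpy, plus the entropy term, which is minus the temperature times the change in entropy. This step has an electronic barrier of 72.0 kcal/mol; in free energy it stands at 69.8 kcal/mol: a correction of -2.2 kcal/mol. Counted over 151 of the class's steps, the correction has a median of -3.0 kcal/mol; the middle four fifths reach from -4.1 kcal/mol to -1.5 kcal/mol; the step told here lies inside that range. On a further step of the class take 3.0 kcal/mol off the electronic barrier and keep a margin of 1.5 kcal/mol: that held in at least four of five counted steps. Tried on this step: 72.0 kcal/mol with 3.0 kcal/mol taken off comes to 69.0 kcal/mol; the calculation gives 69.8 kcal/mol: 0.8 kcal/mol off, inside the margin.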